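`CC(C)O[C:4]1=[CH:7][C@H:3]([SiH3:1])[CH:2]=[CH:8]1`

Let us start with what sits where. The ring has five carbons: C2, C3, C4, C7 and C8. C3 is the one saturated ring carbon, and it carries the silyl group and one hydrogen. Its neighbours in the ring are C2 and C7. The isopropoxy group is bound through its oxygen to C4, and C4 is joined to C7 and to C8. So the oxygen substituent stands on neither C3 nor C2. The two ring double bonds as drawn are C4-C7 and C2-C8, and the single bond C8-C4 links them into a diene.

On the board the step is `CC(C)O[C:4]1=[CH:7][C@H:3]([SiH3:1])[CH:2]=[CH:8]1>>CC(C)O[C:4]1=[CH:8][C@@H:2]([SiH3:1])[CH:3]=[CH:7]1`. The step drawn here, read from left to right, is a [1,5]-sigmatropic shift of a silyl group around a cyclopentadiene ring.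

Reading across the arrow, we see that silicon has gone from C3 to C2. Si1-C2 forms and Si1-C3 breaks. C3-C7 rises to a double bond, and C8-C4 rises to a double bond as well. C2-C8 drops to a single bond, and C4-C7 drops to a single bond too. On the right of the arrow C2 is the saturated carbon and carries the silyl group. C4 keeps its isopropoxy group on both sides. Wherever a bond order comes up below, the bond orders are of Wiberg's kind, in the IAO basis.

What would one expect from these structures alone? The forecaster reasoned that the isopropoxy group would stay a bystander on C4, neither origin nor terminus of the migration. It reasoned that this group would remain conjugated with the diene on both sides of the step. The forecaster judged that the two minima would therefore lie close in energy. The transition state should then sit midway, with silicon bridging C2 and C3 symmetrically. The forecaster argued that neither bond change should lead, and that Si1-C3 should lengthen at the rate at which Si1-C2 would form. The forecaster concluded that the path should hold no intermediate and no hidden second phase. The forecaster reasoned that silicon would migrate more easily than a hydrogen or a carbon group in this ring, and it guessed a figure for the barrier from that.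

Now we follow the reaction from the reactant end. For the energies along the path, barriers are counted from the minimum at the reactant end of the path; unless something else is named they are given in electronic energy, in the gas phase, at B3LYP-D3(BJ)/def2-SVP. The thing to watch is silicon and its two ring neighbours, C2 and C3. At 3% of the stretch of the path in which the bonds change the electronic energy at B3LYP-D3(BJ)/def2-SVP in the gas phase is 3.0 kcal/mol above the minimum at the reactant end of the path, with Si1-C2 at 2.55 Å (bond order 0.08), Si1-C3 at 1.94 Å (0.78).

Next we go up to the saddle point. Where does the transition state lie? The transition state lies at 49% of the stretch of the path in which the bonds change. What do the two bonds to silicon look like there? At 49% of the stretch of the path in which the bonds change the electronic energy at B3LYP-D3(BJ)/def2-SVP in the gas phase is 14.0 kcal/mol above the minimum at the reactant end of the path, with Si1-C2 at 2.17 Å (bond order 0.43), Si1-C3 at 2.15 Å (0.44). Each of these bonds can also be read against its own change. Si1-C2 reaches half of its change at 49% of the stretch of the path in which the bonds change, and Si1-C3 reaches half of its change at 49% of that stretch. For the place of the saddle point, the blind forecast that the transition state would be central holds: judged by how far the bond changes have come, the transition state is central. As to the sequence, the forecast that the two bonds would change together along the path is left without a verdict here.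

How high is the top? The climb comes out as a 14.0 kcal/mol barrier in electronic energy above the minimum at the reactant end of the path at B3LYP-D3(BJ)/def2-SVP in the gas phase. Beside it stands a 12.9 kcal/mol barrier in electronic energy above the minimum at the reactant end of the path at ωB97M-V/def2-TZVP//B3LYP-D3(BJ)/def2-SVP in the gas phase. The blind forecast of 14.0 kcal/mol for the barrier in electronic energy above the minimum at the reactant end of the path at B3LYP-D3(BJ)/def2-SVP in the gas phase was exactly right, which counts as a hit.

Now we go over the top and look at the same two bonds once more. At 99% of the stretch of the path in which the bonds change the electronic energy at B3LYP-D3(BJ)/def2-SVP in the gas phase is 0.8 kcal/mol above the minimum at the reactant end of the path, with Si1-C2 at 1.93 Å (bond order 0.79), Si1-C3 at 2.56 Å (0.07). The point at 99% of that stretch is not the path's end: its energy stands 3.2 kcal/mol above the minimum at the product end of the path. Across the step the calculation has a -2.4 kcal/mol reaction energy in electronic energy between the minima at the two ends of the path at B3LYP-D3(BJ)/def2-SVP in the gas phase. The blind forecast that the path would run in one stage holds: along the path the bonds change in one stage.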